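In `C[Si](C)(C)C[C:2]#[N+:7][N-:8]/[CH:4]=[N:1]/C>>C[Si](C)(C)C[c:2]1[n:1](C)[cH:4][n:8][n:7]1`, a trimethylsilylmethyl group stands on C2 and a methyl group on N1, the two ends of an open chain of five heavy atoms: C2, N7, N8, C4 and N1. The step drawn here, read from left to right, is a ring closure of an N-imidoyl nitrile imine to a 4H-1,2,4-triazole. C2 is joined to N7 by a triple bond, and N7 carries a formal positive charge. Its neighbour N8 carries a formal negative charge and is joined to C4 by a single bond. C4 bears one hydrogen and is joined to N1 by a double bond. The one bond that forms is C2-N1, between the two ends of the chain. C2-N7 becomes a double bond, N8-C4 rises to a double bond, and C4-N1 drops to a single bond. The product is a neutral five-membered ring with no formal charges: N1 bears its methyl group and has single bonds to C2 and C4, C2 bears the trimethylsilylmethyl group, C4 bears its hydrogen, and N7 and N8 are adjacent ring nitrogens with no substituent. On geometries from B3LYP-D3(BJ)/def2-SVP throughout: electronic energies in the gas phase, with barriers from the reactant at its lowest located minimum. The barrier of this step: 8.7 kcal/mol at B3LYP/def2-SVP; 9.6 kcal/mol at B3LYP-D3(BJ)/def2-SVP; the move, +0.9 kcal/mol. The class's own record, 65 steps computed alike: a median move of -1.5 kcal/mol, eight of ten from -1.7 kcal/mol to -1.1 kcal/mol: this step lies over the upper end of that span. Take the barrier at B3LYP/def2-SVP of a next step computed alike and add the median of its class; the barrier at B3LYP-D3(BJ)/def2-SVP should lie within 0.4 kcal/mol of that: in eight of ten cases or more a counted step stayed within the allowance. With no median added, this step's two barriers, 8.7 kcal/mol and 9.6 kcal/mol, are 0.9 kcal/mol apart; once the median is added the distance is 2.4 kcal/mol (the sum: 7.2 kcal/mol): outside the allowance; on this step the median added makes the miss larger, not smaller. None of the 65 steps counted is this step.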